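A: Start from the drawing, `CC(=O)OC[C@H:8]1[CH:1]=[CH:5][CH:4]=[CH:6]1`. C8 is the only saturated carbon of the five-membered ring. It carries H8 and the methylene group that leads on to the acetate ester. Its ring neighbours are C1 and C6, the two ends of the diene.

B: And in the product, `CC(=O)OC[C:8]1=[CH:1][CH:5]=[CH:4][CH2:6]1`?

A: H8-C8 breaks and H8-C6 forms. C8-C1 rises to a double bond and so does C5-C4, while C1-C5 drops to a single bond and C4-C6 drops to a single bond. The side chain ends up on a double-bond carbon, and C6 becomes the saturated ring carbon.

B: What would one say about the climb with no computer at hand?

A: The forecaster pictured a hydrogen bridging origin and terminus while the ring carbons share their electrons. It reasoned that no charge separation would develop, so the ester should contribute only a weak inductive effect through the methylene. The forecaster argued that the ring would keep origin and terminus close, so the barrier should lie below that of an open-chain pentadiene shift.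

B: And the energy balance?

A: The forecaster reasoned that a substituent of alkyl type on a diene carbon should stabilise slightly, so the product was expected to lie somewhat below the reactant.

B: Fix the convention before any energy.

A: Agreed: what follows is electronic energy at ωB97M-V/def2-TZVP on geometries from B3LYP-D3(BJ)/def2-SVP in the gas phase wherever nothing else is named, with each barrier counted from the reactant at its lowest located minimum. The calculation finds a 25.0 kcal/mol barrier in electronic energy above the reactant at its lowest located minimum at ωB97M-V/def2-TZVP//B3LYP-D3(BJ)/def2-SVP in the gas phase.

B: On that height, the blind forecast of 27.0 kcal/mol for the barrier in electronic energy above the reactant at its lowest located minimum at ωB97M-V/def2-TZVP//B3LYP-D3(BJ)/def2-SVP in the gas phase lies 2.0 kcal/mol over the calculated value and counts as a hit. From which other starting point can it be counted?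

A: Following the path back from the saddle point yields a 25.0 kcal/mol barrier in electronic energy above the minimum at the reactant end of the path at ωB97M-V/def2-TZVP//B3LYP-D3(BJ)/def2-SVP in the gas phase.

B: What do other levels give on the same geometries?

A: Side by side, the barrier in electronic energy above the reactant at its lowest located minimum in the gas phase, always with the saddle point and the minima on both sides as optimised at B3LYP-D3(BJ)/def2-SVP, comes to 24.4 kcal/mol at B3LYP-D3(BJ)/def2-SVP, 26.8 kcal/mol at B3LYP/6-31G(d), 27.2 kcal/mol at B3LYP-D3(BJ)/6-31G(d), 26.0 kcal/mol at B3LYP-D3(BJ)/def2-TZVP and 25.0 kcal/mol at ωB97M-V/def2-TZVP. Against the geometry's own level, in electronic energy in the gas phase, the change from B3LYP-D3(BJ)/def2-SVP to B3LYP-D3(BJ)/def2-TZVP//B3LYP-D3(BJ)/def2-SVP raises the barrier, counted from the reactant at its lowest located minimum, by 1.6 kcal/mol.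

B: And the smaller basis, with and without the correction?

A: In electronic energy in the gas phase, the change from B3LYP-D3(BJ)/def2-SVP to B3LYP-D3(BJ)/6-31G(d)//B3LYP-D3(BJ)/def2-SVP raises the barrier, counted from the reactant at its lowest located minimum, by 2.9 kcal/mol. Next to it, in electronic energy in the gas phase, the change from B3LYP-D3(BJ)/def2-SVP to B3LYP/6-31G(d)//B3LYP-D3(BJ)/def2-SVP raises the barrier, counted from the reactant at its lowest located minimum, by 2.5 kcal/mol.

B: That leaves the two isomers themselves.

A: Between them the computed result is a reaction energy of -1.9 kcal/mol in electronic energy between the separate, relaxed molecules of the two sides at ωB97M-V/def2-TZVP//B3LYP-D3(BJ)/def2-SVP in the gas phase.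

B: The blind forecast of -2.0 kcal/mol for the reaction energy in electronic energy between the separate, relaxed molecules of the two sides at ωB97M-V/def2-TZVP//B3LYP-D3(BJ)/def2-SVP in the gas phase lies 0.1 kcal/mol under the calculated value and counts as a hit.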